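`CC(C)(C)[S@@H+:5][Si-:3](C)C`

Si3 carries two methyl groups and is drawn with a negative formal charge. S5 carries a tert-butyl group and H5 and is drawn with a positive formal charge, and the two atoms are bonded to each other. The reaction as drawn is `CC(C)(C)[S@@H+:5][Si-:3](C)C>>CC(C)(C)[S:5][SiH:3](C)C`. On the right both formal charges are gone and the former H5 stands on Si3, so S5-H5 breaks and Si3-H5 forms in the same step.

The step drawn here, read from left to right, is a shift of a hydrogen from sulfur to silicon in the Lewis adduct of a silylene with a single thiol molecule, the second half of the insertion into the S-H bond, computed in the gas phase.

How high is the saddle point between these two structures? An answer needs a convention, and here the level is ωB97M-V/def2-TZVP//B3LYP-D3(BJ)/def2-SVP in the gas phase, the energies are given in electronic energy and a barrier is counted from the reactant at its lowest located minimum, unless something else is named. For the hydrogen shift the calculation places a barrier that comes to 16.5 kcal/mol above the reactant at its lowest located minimum, in electronic energy at ωB97M-V/def2-TZVP//B3LYP-D3(BJ)/def2-SVP in the gas phase.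

What becomes of that figure when the nuclei are allowed their vibrations? The same saddle point then carries a barrier that comes to 14.4 kcal/mol above the reactant at its lowest located minimum, in electronic energy with zero-point energy at ωB97M-V/def2-TZVP//B3LYP-D3(BJ)/def2-SVP in the gas phase.

Where does it stand once heat terms enter? The hydrogen shift comes out with a barrier that comes to 14.2 kcal/mol above the reactant at its lowest located minimum, in enthalpy at ωB97M-V/def2-TZVP//B3LYP-D3(BJ)/def2-SVP in the gas phase.

And as a free energy, the quantity usually quoted for a barrier? Here the calculation arrives at a barrier that comes to 14.4 kcal/mol above the reactant at its lowest located minimum, in free energy (harmonic, 1 atm) at ωB97M-V/def2-TZVP//B3LYP-D3(BJ)/def2-SVP in the gas phase.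

Does the handling of the low modes touch this free energy? With those modes treated apart, the saddle point carries a barrier that comes to 14.4 kcal/mol above the reactant at its lowest located minimum, in free energy (low modes after Grimme, 1 atm) at ωB97M-V/def2-TZVP//B3LYP-D3(BJ)/def2-SVP in the gas phase.

One choice remains within the free energy. A standard state is the fixed concentration of every species, dissolved or gaseous, to which a free energy is referred. With the standard state changed, the harmonic treatment gives a barrier that comes to 14.4 kcal/mol above the reactant at its lowest located minimum, in free energy (harmonic, 1 M) at ωB97M-V/def2-TZVP//B3LYP-D3(BJ)/def2-SVP in the gas phase, and the treatment of the low modes gives a barrier that comes to 14.4 kcal/mol above the reactant at its lowest located minimum, in free energy (low modes after Grimme, 1 M) at ωB97M-V/def2-TZVP//B3LYP-D3(BJ)/def2-SVP in the gas phase.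

What do other levels of theory make of the same geometries? With the saddle point and the minima on both sides kept as optimised at B3LYP-D3(BJ)/def2-SVP, the barrier in electronic energy above the reactant at its lowest located minimum in the gas phase comes to 13.1 kcal/mol at B3LYP-D3(BJ)/def2-SVP, 15.7 kcal/mol at M06-2X/6-311+G(d,p), 14.5 kcal/mol at ωB97X-D/def2-TZVP and 16.5 kcal/mol at ωB97M-V/def2-TZVP.

How does each of the two remaining levels stand against the level of the geometries themselves? From B3LYP-D3(BJ)/def2-SVP to M06-2X/6-311+G(d,p)//B3LYP-D3(BJ)/def2-SVP the barrier, counted from the reactant at its lowest located minimum, rises by 2.6 kcal/mol; both barriers are in electronic energy in the gas phase. For the other one, from B3LYP-D3(BJ)/def2-SVP to ωB97X-D/def2-TZVP//B3LYP-D3(BJ)/def2-SVP the barrier, counted from the reactant at its lowest located minimum, rises by 1.4 kcal/mol; both barriers are in electronic energy in the gas phase.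

Where does the step lead? It ends at `C[SiH:3](C)[S:5]C(C)(C)C`, in which Si3 bears the former H5, the two methyl groups and S5, and S5 bears the tert-butyl group.

The step has a reaction energy of -53.1 kcal/mol between the minima at the two ends of the path, in electronic energy at ωB97M-V/def2-TZVP//B3LYP-D3(BJ)/def2-SVP in the gas phase.

The path shows a reaction energy of -50.6 kcal/mol between the minima at the two ends of the path, in electronic energy at B3LYP-D3(BJ)/def2-SVP in the gas phase.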